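Notes on one ring closure. The forecaster could see the drawn structures and the bonds that change, and it could see no number from the calculation. The step as drawn: `CN1CC[C@]2(C1=O)[N:9]([C@@H](c1cccc(-c3cc(ccc3OCC(C)C)C)c1)CC2)CCC[CH2:4][Br:1]>>CC(COc1ccc(C)cc1-c1cc(ccc1)[C@H]1CC[C@@]2(C(N(CC2)C)=O)[N+:9]12CCC[CH2:4]2)C.[Br-:1]`. The drawing shows a displacement of bromide by an amine of the same chain, which closes a ring. In the reactant, N9 carries a four-carbon chain with bromine on its terminal carbon, C4. N9-C4 forms and C4-Br1 breaks. The product is a cation with a new five-membered ring, and bromide stands apart from it.

Now the forecaster's reasoning. The forecaster reasoned that two neutral partners become an ion pair in the gas phase, with nothing there to stabilise the charges. The tether was thought to keep the approach from being collinear, which should cost energy. The forecaster judged the nitrogen basic enough to help, but it expected the two substituted carbons beside it to get in the way. The lactam carbonyl was thought to disfavour positive charge on the nitrogen. The forecaster argued that the large framework and its aryl rings could stabilise the developing charge. Primary bromide should be a good leaving group, with a weak bond to break. The forecaster pictured a transition state with much of the charge separation developed, so the carbon-bromine bond should be stretched and the forming bond should be longer than in the product. It concluded with a figure for the barrier and a length for each changing bond.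

Now the calculation. Both geometries and energies are those of a neural network potential, OrbMol v2. Barriers start from the starting minimum, as gas-phase electronic energy.

The step has a barrier that comes to 26.3 kcal/mol. The blind forecast of 25.0 kcal/mol for the barrier was 1.3 kcal/mol too low. Next comes a reaction energy of -4.2 kcal/mol between the minima at either end, with the products together as an ion pair. One starting conformer stands behind the barrier.

On to the bonds themselves. GFN2-xTB yielded the Wiberg bond orders. The transition state carries an N9-C4 bond order of 0.34 at the saddle point, beside a C4-Br1 bond order of 0.52.

Lengths now, carbon-bromine side: the reactant shows C4-Br1 of length 1.95 Å in the path's first minimum. The transition state has C4-Br1 of length 2.53 Å at the saddle point. The forecast of 2.55 Å for C4-Br1 was 0.02 Å too long.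

Then the nitrogen-carbon side. The optimised product has N9-C4 at 1.52 Å at the product end. The transition state has N9-C4 of length 2.04 Å in the transition state. The guess of 2.05 Å for N9-C4 was 0.01 Å too long. The potential imitates ωB97M-V with def2-TZVPD.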